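Which groups sit on the reacting atoms? The reaction as drawn is `N#C[C:9]1=[C:8](C(F)(F)F)[C@H:4]2O[C@@H:7]1[CH:6]=[CH:1]2>>N#C[C:9]#[C:8]C(F)(F)F.o1[cH:4][cH:1][cH:6][cH:7]1`.

As drawn, from left to right, this step is a retro-Diels-Alder loss of an alkyne from a 7-oxanorbornadiene to a furan.

C8 carries the trifluoromethyl group and C9 the cyano group, and these two carbons share the double bond of the reactant. C4 and C7 each carry one hydrogen, and the ring oxygen bridges them.

What is each molecule? On the left stands one bicyclic molecule: a six-membered carbon ring of C4, C8, C9, C7, C6 and C1, spanned by the oxygen bridge. On the right stand two molecules. One is the alkyne, a chain with the cyano group and the trifluoromethyl group at the two ends of a carbon-carbon triple bond. The other is furan, a five-membered ring of one oxygen and four carbons.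

Which bonds are gone? Two bonds break: C4-C8 and C7-C9. C8 and C9 belong to the alkyne on the product side, while C4, C1, C6 and C7 belong to the furan.

Which bonds are new on the product side? No link joins two atoms that were apart in the reactant. C9-C8 rises to a triple bond. In the furan as drawn with alternating bonds, C4-C1 rises to a double bond and C6-C7 rises to a double bond, while C1-C6 drops to a single bond.

Throughout this class one molecule becomes two; the two reaction energies told here are taken between the separate, relaxed molecules of the two sides, as the product side's energy less the reactant side's; everything here is at B3LYP-D3(BJ)/def2-SVP in the gas phase, the geometries and harmonic frequencies too; each species counts as an ideal gas at 1 atm, 298.15 K.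

This step's reaction energy: 20.2 kcal/mol in electronic energy, 4.9 kcal/mol in free energy; the correction is -15.3 kcal/mol.

The entropy term alone comes to -13.2 kcal/mol: two molecules move and turn freely where one did, and what was vibration is now free motion; the rest of the correction, -2.1 kcal/mol, is zero-point energy and thermal enthalpy.

Taking every class together, over 8,144 computed steps in which one molecule becomes two, none larger than 24 non-hydrogen atoms, the middle one of the corrections is -15.1 kcal/mol; four in five stay between -17.1 kcal/mol and -13.3 kcal/mol; for a step whose class is not counted, that gives: electronic reaction energy less 15.1 kcal/mol, margin 2.0 kcal/mol. That margin comes from the steps counted, most of which lose a small molecule, and does not hold for every class: many steps that split a molecule take off about 18 kcal/mol.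

In this one class 242 steps are counted: median correction -15.6 kcal/mol, four fifths of them between -17.3 kcal/mol and -14.8 kcal/mol; this step's own correction lies inside that range.

On a further step of the class the estimate of the reaction energy in free energy is its electronic reaction energy less 15.6 kcal/mol, give or take 1.7 kcal/mol (how far that range reaches from its median); such a margin covers the correction alone and says nothing of how accurate either reaction energy is.

Here the rule by the count of molecules yields 5.1 kcal/mol and the calculation 4.9 kcal/mol: a gap of 0.2 kcal/mol, inside that rule's margin of 2.0 kcal/mol.

Worked with the class's median, 20.2 kcal/mol less 15.6 kcal/mol comes to 4.6 kcal/mol, 0.3 kcal/mol from the computed 4.9 kcal/mol, inside the class's margin of 1.7 kcal/mol; here the coarser rule comes nearer.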